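`[H]/[N:5]=[CH:9]/[C:1]1(C)C(O)N[C:8]1=O`

Look for two bonds in this reaction, the one to make, N5-C8, and the one to break, C8-C1: `[H]/[N:5]=[CH:9]/[C:1]1(C)C(O)N[C:8]1=O>>C[C:1]1=[CH:9][NH:5][C:8](=O)NC1O`. Its class: steps of two public data sets, computed anew, in which bonds between the same elements form, break and change their order in the same pattern.

What do you have on the left? Start at C8, a carbonyl carbon in a four-membered ring. Walk round that ring and you pass the ring nitrogen, which carries a hydrogen, then a carbon bearing a hydroxyl group and a hydrogen, then C1, which is bonded to C8. So the reactant is a four-membered lactam. And what does C1 carry? It has no hydrogen: it bears a methyl group and, outside the ring, C9. C9 carries one hydrogen and a double bond to N5, and N5 carries a hydrogen of its own, so the side chain on C1 is an imine.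

Now trace the changes. Notice that N5, C9, C1 and C8 make a chain of four atoms in the reactant. N5-C8 forms, and C8-C1 breaks. Two further bonds change as drawn: N5-C9 drops to a single bond, and C1-C9 rises to a double bond. Does any hydrogen change its place? None does. At the saddle point, the reacting atoms N5, C9, C1 and C8 form a ring of four atoms.

What is new in the product? The four-membered ring is gone, and a six-membered ring stands in its place. C8 bears its carbonyl oxygen and sits between N5 and the ring nitrogen, so you now have a cyclic urea. N5 and C9 each bear a hydrogen, and C1 bears the methyl group.

Counted from the minimum at the reactant end of the path: electronic energies, gas phase, geometries from B3LYP-D3(BJ)/def2-SVP throughout. At B3LYP/def2-SVP this step's barrier is 50.0 kcal/mol, at B3LYP-D3(BJ)/def2-SVP 49.7 kcal/mol: a move by -0.3 kcal/mol. That move has a median of -0.1 kcal/mol in its class (282 steps computed alike) and runs from -0.8 kcal/mol to +0.5 kcal/mol in eight of ten: this step lies inside that span. A small median move, -0.1 kcal/mol: what counts on a next step of this class computed alike is the allowance, 0.7 kcal/mol around the barrier at B3LYP/def2-SVP with the median added: it held in eight of ten or more of these steps. For this step too the sum came within the allowance: 49.9 kcal/mol, 0.2 kcal/mol from its barrier at B3LYP-D3(BJ)/def2-SVP; with nothing added the two barriers lie 0.3 kcal/mol apart; this step is one of the 282 steps counted.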